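As drawn, `C/[N:9]=[CH:7]/[CH:2]=[CH:1]\[O:3][C:4](=O)C1CCCC1>>C[N:9](/[CH:7]=[CH:2]\[CH:1]=[O:3])[C:4](=O)C1CCCC1` carries a methyl group on N9 and, on O3, an acyl group whose carbonyl carbon C4 bears a cyclopentyl ring. As drawn, from left to right, this step is a 1,5-shift of an acyl group from oxygen to nitrogen. The reactant combines an imine and an enol ester in one open chain: N9 is double-bonded to C7, C7 is singly bonded to C2, C2 is double-bonded to C1, and C1 is singly bonded to O3. Each of C7, C2 and C1 bears one hydrogen and no other substituent. The neighbours of C4 are O3, the carbonyl oxygen and a carbon of the cyclopentyl ring. Two bonds change at C4: N9-C4 forms and O3-C4 breaks. In the chain, C1-O3 rises to a double bond, C2-C1 drops to a single bond, C7-C2 rises to a double bond, and N9-C7 drops to a single bond. The product is an amide whose nitrogen N9 bears the methyl group, C4 and the alkene carbon C7, while O3 is now the oxygen of an aldehyde at C1. The geometries come from B3LYP-D3(BJ)/def2-SVP; the barriers, electronic energies in the gas phase, count from the reactant at its lowest located minimum. At B3LYP/def2-SVP this step's barrier is 16.6 kcal/mol, at B3LYP-D3(BJ)/def2-SVP 11.8 kcal/mol: a move by -4.8 kcal/mol. The 146 steps of its class computed alike show -3.3 kcal/mol in the median for that change, eight of ten between -4.8 kcal/mol and -0.8 kcal/mol: this step lies at the lower edge of that span. Take the barrier at B3LYP/def2-SVP of a next step computed alike and add the median of its class; the barrier at B3LYP-D3(BJ)/def2-SVP should lie within 2.5 kcal/mol of that: eight of ten or more of the counted steps lay inside. This step itself: 16.6 kcal/mol at B3LYP/def2-SVP against 11.8 kcal/mol at B3LYP-D3(BJ)/def2-SVP, 4.8 kcal/mol apart; with the median added 13.3 kcal/mol, 1.5 kcal/mol apart: within the allowance. This step belongs to the 146 steps counted.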